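Bonds to make, read off `COC(=O)C[C:3]#[N+:4][S-:2].CC(C)(C)[C:7]#[CH:9]>>COC(=O)C[c:3]1[n:4][s:2][cH:9][c:7]1C(C)(C)C`: C3-C7 and S2-C9, both new on the product side. No bond breaks outright as drawn.

The step drawn here, read from left to right, is a 1,3-dipolar cycloaddition of a nitrile sulfide to an alkyne.

Left side, the nitrile sulfide `COC(=O)C[C:3]#[N+:4][S-:2]`: a chain of C3, N4 and S2, with a triple bond C3-N4, a formal plus charge on N4 and a formal minus charge on S2. Beyond that chain, C3 carries a methylene carbon, and the methylene carries the methyl ester group. Also on the left, the alkyne `[CH:9]#[C:7]C(C)(C)C`, a terminal one: C7-C9 is its triple bond, C9 bears the hydrogen and C7 bears a tert-butyl group.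

Right side, one neutral molecule, `COC(=O)C[c:3]1[n:4][s:2][cH:9][c:7]1C(C)(C)C`: a five-membered ring of C3, N4, S2, C9 and C7, with the formal charges gone. C3-N4 and C7-C9 are now ring bonds, neither of them triple. Note the orientation: the carbon with the tert-butyl group is bonded to the carbon with the ester side chain, which makes the two substituted ring carbons neighbours. The hydrogen-bearing carbon C9 is bonded to sulfur.

All energies are electronic energies in the gas phase; each reaction energy is taken between the separate, relaxed molecules of the two sides; the two levels differ in how the energy is computed, not in the structures: the geometries are those of B3LYP-D3(BJ)/def2-SVP.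

At B3LYP/def2-SVP this step's reaction energy is -69.6 kcal/mol; at B3LYP-D3(BJ)/def2-SVP it is -80.7 kcal/mol; that is a shift of -11.1 kcal/mol.

Among the 396 steps counted for this class, the same change of level shifts the reaction energy by -8.8 kcal/mol in the median, by -10.6 kcal/mol to -7.0 kcal/mol in eight of ten; this step is among those counted and lies under that span.

As to a further step of the class, the reaction energy at B3LYP-D3(BJ)/def2-SVP is estimated as the one at B3LYP/def2-SVP less 8.8 kcal/mol; 1.8 kcal/mol is the margin (how far that span reaches from its median); it is the shift's spread that the margin measures: how near either level comes to the true value is another matter.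

On this step: -69.6 kcal/mol less 8.8 kcal/mol gives -78.4 kcal/mol; the value computed at B3LYP-D3(BJ)/def2-SVP is -80.7 kcal/mol; the difference, 2.3 kcal/mol, is outside the margin.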